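`[CH:6]#[CH:2].C1CO[BH:9]O1`

Two oxygen atoms and a hydrogen, H9, sit on the boron atom B9 of `C1CO[BH:9]O1`, and one hydrogen sits on each of the carbon atoms C6 and C2 of `[CH:6]#[CH:2]`. The reaction as drawn is `[CH:6]#[CH:2].C1CO[BH:9]O1>>C1CO[B:9]([CH:6]=[CH2:2])O1`. As drawn, from left to right, this step is a hydroboration of an alkyne by a free monomeric borane, boron and hydrogen adding to one side over four centres. B9 lies in a five-membered ring, its two oxygen atoms linked through two methylene groups. The triple bond C6-C2 joins the two reacting carbons of ethyne, which carry no substituent. In this step C6-B9 forms, C2-H9 forms and B9-H9 breaks, while C6-C2 drops to a double bond. In `[CH2:2]=[CH:6][B:9]1OCCO1`, B9 bears C6 in place of H9, and C2 bears the former H9 beside its own hydrogen. Both barriers are electronic energies in the gas phase, counted from the separated molecules, on geometries from B3LYP-D3(BJ)/def2-SVP. At B3LYP-D3(BJ)/def2-SVP this step's barrier is 33.5 kcal/mol, at B3LYP-D3(BJ)/def2-TZVP 38.6 kcal/mol: a move by +5.1 kcal/mol. In its class, 67 steps computed alike, the same change comes to +4.1 kcal/mol in the median and to between +3.5 kcal/mol and +5.6 kcal/mol in eight of ten: this step lies inside that span. What to allow for on a next step of this class computed alike: 1.5 kcal/mol around the barrier at B3LYP-D3(BJ)/def2-SVP with the class's median added, as in eight of ten or more of these steps. Taken as it is, this step's barrier at B3LYP-D3(BJ)/def2-SVP misses the one at B3LYP-D3(BJ)/def2-TZVP by 5.1 kcal/mol; the class's median added gives a sum of 37.6 kcal/mol, 1.0 kcal/mol away: within the allowance. This step is itself among the 67 steps counted.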